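Read the bonds off `COC(=O)[C:5]1=[C:10](C(F)(F)F)[C@H:6]2[CH:9]=[CH:3][C@@H:7]1[C:11](=O)[O:4]2>>O=[C:11]=[O:4].COC(=O)[c:5]1[cH:7][cH:3][cH:9][cH:6][c:10]1C(F)(F)F`: what has to be broken, and what has to be made, among C7, C11, C6 and O4? The step drawn here, read from left to right, is a retro-Diels-Alder loss of carbon dioxide from the bicyclic adduct of a 2-pyrone and an alkyne.

What do you see on the left? The reactant is a bicyclic molecule built on a six-membered carbon ring. Walk round that ring with me: C5 carries the methyl ester group and is drawn double to C10, and C10 carries the trifluoromethyl group. C10 is joined to C6 and C6 to C9, C9 is drawn double to C3, C3 is joined to C7, and C7 is joined back to C5. C6 and C7 each carry one hydrogen. Between those two carbons you find a bridge of two atoms: C7 is bonded to C11, C11 bears a carbonyl oxygen and is bonded to O4, and O4 is bonded to C6.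

And on the right? You have two molecules: carbon dioxide, `O=C=O`, and a benzene ring, `COC(=O)[c:5]1[cH:7][cH:3][cH:9][cH:6][c:10]1C(F)(F)F`, whose neighbouring carbons C5 and C10 bear the ester and the trifluoromethyl group.

Which bonds are gone? C7-C11 breaks and C6-O4 breaks, and the bridge leaves the ring. Which are new? You will find no pair of atoms bonded on the product side that stood apart in the reactant. O4 stays on C11, and O4-C11 rises to a double bond. What becomes of the carbon ring? Its two double bonds and four single bonds make up the benzene ring of the product.

The geometries come from B3LYP-D3(BJ)/def2-SVP and stay the same at both levels; all energies are electronic energies in the gas phase; each reaction energy is taken between the separate, relaxed molecules of the two sides. This step's reaction energy reads -48.1 kcal/mol at B3LYP-D3(BJ)/def2-SVP and -53.2 kcal/mol at B3LYP-D3(BJ)/def2-TZVP; the shift is -5.1 kcal/mol. Among the 367 steps counted for this class, the median shift is -5.2 kcal/mol, with eight of ten between -6.1 kcal/mol and -4.8 kcal/mol; this step, one of those counted, lies inside that span. With a further step of this class in hand, the class's rule gives its reaction energy at B3LYP-D3(BJ)/def2-TZVP as the one at B3LYP-D3(BJ)/def2-SVP less 5.2 kcal/mol; the margin is 0.9 kcal/mol, as far as that span reaches from the median; such a margin covers the move from one level to the other and says nothing of the error left at the second. For this step the rule yields -48.1 kcal/mol less 5.2 kcal/mol, that is -53.3 kcal/mol, against -53.2 kcal/mol at B3LYP-D3(BJ)/def2-TZVP, 0.1 kcal/mol away, inside the margin. On the same geometries the more reliable ωB97M-V/def2-TZVP gives this step a reaction energy of -44.8 kcal/mol.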